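The ring of atoms in which the bonds change at the saddle point of `F/[CH:1]=[CH:2]/[CH:8]=[CH2:4].c1cc(C[CH:9]=[O:3])co1>>F[C@@H:1]1[CH:2]=[CH:8][CH2:4][O:3][C@@H:9]1Cc1ccoc1` has six members: C1, C2, C8, C4, O3 and C9, and the transition state is endo. On the left stand two molecules. The diene `[CH2:4]=[CH:8]/[CH:2]=[CH:1]/F` runs from C1, which bears the fluorine, through C2 and C8 to the methylene end C4. The aldehyde `[O:3]=[CH:9]Cc1ccoc1` offers its carbon-oxygen double bond, C9-O3, and C9 carries a methylene group linked to a furan ring. The step drawn here, read from left to right, is a hetero-Diels-Alder reaction of a diene with a heterodienophile.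

Reading across the arrow, C1-C9 forms and C4-O3 forms, so the two molecules are joined at both ends of the diene. C1-C2 and C8-C4 each drop to a single bond, C2-C8 rises to a double bond, and C9-O3 drops to a single bond. The product `F[C@@H:1]1[CH:2]=[CH:8][CH2:4][O:3][C@@H:9]1Cc1ccoc1` is a six-membered ring holding O3, with the fluorine on C1, the furan-bearing methylene group on C9 and its ring double bond between C2 and C8.

The saddle point and the minima on both sides were optimised at B3LYP-D3(BJ)/def2-SVP; each other level here is a single point on those geometries. Several questions are open. What does going from the geometry's own level to M06-2X/def2-TZVP do to the barrier? What does going to ωB97X-D/def2-SVP do? And how high is the barrier at each of the three? Here the level is B3LYP-D3(BJ)/def2-SVP in the gas phase, energies are told in electronic energy and a barrier is measured from the separated molecules, save where something else is named.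

Take the two other levels in turn. From B3LYP-D3(BJ)/def2-SVP to M06-2X/def2-TZVP//B3LYP-D3(BJ)/def2-SVP the barrier, counted from the separated molecules, rises by 6.4 kcal/mol; both barriers are in electronic energy in the gas phase. For the remaining level, from B3LYP-D3(BJ)/def2-SVP to ωB97X-D/def2-SVP//B3LYP-D3(BJ)/def2-SVP the barrier, counted from the separated molecules, rises by 3.6 kcal/mol; both barriers are in electronic energy in the gas phase.

With the shifts stated, the barriers themselves can be set down in the same order of levels. On the geometries optimised at B3LYP-D3(BJ)/def2-SVP, the saddle point's and those of the minima on both sides, the barrier in electronic energy above the separated molecules in the gas phase comes to 19.0 kcal/mol at B3LYP-D3(BJ)/def2-SVP, 25.4 kcal/mol at M06-2X/def2-TZVP and 22.6 kcal/mol at ωB97X-D/def2-SVP.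

The reaction energy is a separate question: how far apart do the two sides of the drawn step lie at the same three levels? The calculation arrives at a reaction energy of -26.2 kcal/mol in electronic energy between the separate, relaxed molecules of the two sides at B3LYP-D3(BJ)/def2-SVP in the gas phase. Beside it stands a reaction energy of -27.7 kcal/mol in electronic energy between the separate, relaxed molecules of the two sides at M06-2X/def2-TZVP//B3LYP-D3(BJ)/def2-SVP in the gas phase. The third number for this step is a reaction energy of -31.6 kcal/mol in electronic energy between the separate, relaxed molecules of the two sides at ωB97X-D/def2-SVP//B3LYP-D3(BJ)/def2-SVP in the gas phase.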